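Notes to self on the methoxide plus phenethyl bromide step, written so I can follow the path again later.

Reading the drawings. The two partners are `C[O-:5]` and `c1ccc(C[CH2:8][Br:4])cc1`. O5 carries the formal negative charge and has one methyl group on it, nothing else. C8 is a methylene carbon: two hydrogens, the bromine Br4, and one carbon neighbour. That neighbour is a second methylene, and the phenyl ring hangs on it, so the ring is one carbon removed from the reacting centre. The products are `C[O:5][CH2:8]Cc1ccccc1` and `[Br-:4]`. Comparing the two sides, the ring, the methyl group and the carbon chain are drawn the same on both. Two bonds are involved: O5-C8 forms, and C8-Br4 breaks. The formal negative charge sits on O5 on the left side and on Br4 on the right side.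

Questions to carry along the path. Does the exchange at C8 pass through an intermediate, or is there a single hump? Where on the path does the transition state lie? How high is the barrier? Where does each of the two bonds reach its halfway mark?

Conventions, so I do not have to look them up again: barriers are counted from the complex of the two partners; the geometries were optimised in that medium too; unless something else is named they are given in electronic energy, in a conductor-like polarizable continuum model of acetonitrile, at B3LYP-D3(BJ)/ma-def2-SVP (with p functions on hydrogen). Also, by bond order is meant the Wiberg bond order in the IAO basis, by charge the IAO charge.

On the shape of the profile, the path runs in one stage.

Now walk it from the reactant end. The things to look at near the start are the distance from O5 to C8 and the state of the bond to bromine. 3% into the stretch of the path in which the bonds change, the electronic energy at B3LYP-D3(BJ)/ma-def2-SVP (with p functions on hydrogen) in a conductor-like polarizable continuum model of acetonitrile stands at 4.1 kcal/mol above the complex of the two partners; O5-C8 is 2.65 Å long (bond order 0.05), C8-Br4 is 2.07 Å long (0.87).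

Next thing to locate is the top of the profile. In the calculation, the transition state comes at 30% of the stretch of the path in which the bonds change, and judged by how far the bond changes have come, the transition state is early. At that spot the same two distances are worth writing down: 30% into the stretch of the path in which the bonds change, the electronic energy at B3LYP-D3(BJ)/ma-def2-SVP (with p functions on hydrogen) in a conductor-like polarizable continuum model of acetonitrile stands at 6.6 kcal/mol above the complex of the two partners; O5-C8 is 2.35 Å long (bond order 0.22), C8-Br4 is 2.30 Å long (0.62).

The height of the hump, then. The path's own level yields a barrier in electronic energy above the complex of the two partners at B3LYP-D3(BJ)/ma-def2-SVP (with p functions on hydrogen) in a conductor-like polarizable continuum model of acetonitrile that comes to 6.6 kcal/mol. The single-point check on the same geometries has a barrier in electronic energy above the complex of the two partners at ωB97M-V/def2-TZVP//B3LYP-D3(BJ)/ma-def2-SVP (with p functions on hydrogen) in a conductor-like polarizable continuum model of acetonitrile that comes to 7.7 kcal/mol.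

Past the top, the question is where each bond reaches its halfway mark. For the bond to bromine, C8-Br4 is half changed at 41% of the stretch of the path in which the bonds change. For the bond to oxygen, O5-C8 is half changed at 52% of that stretch.

Finally the product end. Look at how close O5 stands to C8 there, what remains between C8 and Br4, and where the energy stands relative to the starting complex. 95% into the stretch of the path in which the bonds change, the electronic energy at B3LYP-D3(BJ)/ma-def2-SVP (with p functions on hydrogen) in a conductor-like polarizable continuum model of acetonitrile stands at 31.1 kcal/mol below the complex of the two partners; O5-C8 is 1.57 Å long (bond order 0.87), C8-Br4 is 2.87 Å long (0.04).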